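I start with what is drawn. The reactant is `NC1(N)N[CH2:8][C:1]1(N)[OH:3]`. It holds a ring of four atoms as drawn: C1, C8, a nitrogen, and a carbon that bears two amino groups. C1 carries an amino group and the hydroxyl group, O3 with H3 on it. C8 is a methylene group, bonded to C1 on one side and to the ring nitrogen on the other.

Now the product, `NC(N)(N[CH3:8])[C:1](N)=[O:3]`. The chain is open. C8 has become a methyl group on nitrogen. C1 is a carbonyl carbon that keeps its amino group.

I list the changes. O3-H3 breaks. C8-H3 forms. C8-C1 breaks. C1-O3 rises to a double bond. The hydrogen leaves the oxygen and ends on the carbon next to C1, while the link between these two carbons is lost.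

At the saddle point the reacting atoms C1, O3, H3 and C8 form a ring of four atoms. I commit to that picture and move on.

The saddle point and the minima on both sides were optimised at B3LYP-D3(BJ)/def2-SVP. The other levels are single points on those structures.

What is open? How high is the barrier at the level of the geometries? What does each of the other levels give for it? How large is each shift against the geometries' own level, and which way does it go?

I need a convention: what follows is electronic energy at B3LYP-D3(BJ)/def2-SVP in the gas phase wherever nothing else is named, with each barrier counted from the minimum at the reactant end of the path.

The barriers come next. In the calculation, with the saddle point and the minima on both sides kept as optimised at B3LYP-D3(BJ)/def2-SVP, the barrier in electronic energy above the minimum at the reactant end of the path in the gas phase comes to 54.3 kcal/mol at B3LYP-D3(BJ)/def2-SVP, 54.7 kcal/mol at B3LYP/def2-SVP, 57.7 kcal/mol at M06-2X/def2-TZVP and 57.6 kcal/mol at ωB97M-V/def2-TZVP.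

Next the reaction energies, in the same order of levels. The optimisation level yields a reaction energy of -22.9 kcal/mol in electronic energy between the minima at the two ends of the path at B3LYP-D3(BJ)/def2-SVP in the gas phase. Then I find a reaction energy of -23.1 kcal/mol in electronic energy between the minima at the two ends of the path at B3LYP/def2-SVP//B3LYP-D3(BJ)/def2-SVP in the gas phase. After that stands a reaction energy of -20.4 kcal/mol in electronic energy between the minima at the two ends of the path at M06-2X/def2-TZVP//B3LYP-D3(BJ)/def2-SVP in the gas phase. The remaining value is a reaction energy of -19.2 kcal/mol in electronic energy between the minima at the two ends of the path at ωB97M-V/def2-TZVP//B3LYP-D3(BJ)/def2-SVP in the gas phase.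

Now the shifts of the barrier, one level at a time. Going from B3LYP-D3(BJ)/def2-SVP to B3LYP/def2-SVP//B3LYP-D3(BJ)/def2-SVP, in electronic energy in the gas phase, moves the barrier, counted from the minimum at the reactant end of the path, by 0.4 kcal/mol, which counts as about the same. Going from B3LYP-D3(BJ)/def2-SVP to M06-2X/def2-TZVP//B3LYP-D3(BJ)/def2-SVP, in electronic energy in the gas phase, raises the barrier, counted from the minimum at the reactant end of the path, by 3.4 kcal/mol. Going from B3LYP-D3(BJ)/def2-SVP to ωB97M-V/def2-TZVP//B3LYP-D3(BJ)/def2-SVP, in electronic energy in the gas phase, raises the barrier, counted from the minimum at the reactant end of the path, by 3.3 kcal/mol.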